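Begin at the reactant end of the path, where every bond still stands as drawn: `Fc1cccc(C[C:1]#[CH:2])c1.C1CO[BH:9]O1>>Fc1cccc(C/[CH:1]=[CH:2]/[B:9]2OCCO2)c1`. Read the left side with suspicion, atom by atom. One partner, `[CH:2]#[C:1]Cc1cccc(F)c1`, ends in a triple bond between C1 and C2. C2 is the terminal carbon and carries one hydrogen of its own; C1 is bonded to a methylene group, and that group is bonded to a benzene ring with a fluorine on it. The other partner, `[BH:9]1OCCO1`, holds B9 between two oxygens, and those oxygens are linked by a two-carbon bridge. B9 carries H9, the one hydrogen on boron.

As drawn, from left to right, this step is a hydroboration of an alkyne by a free monomeric borane, boron and hydrogen adding to one side over four centres.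

Compare the right side with the left. B9 is now bonded to C2, the former H9 is now bonded to C1, and B9 and H9 have parted: C2-B9 forms, C1-H9 forms, B9-H9 breaks. C2-C1 is drawn triple on the left and double on the right. The fluorine, the methylene group and the ring that holds B9 are drawn alike on both sides. Those are statements about the drawing alone. Distances and energies have to come from the calculation.

Unless the sentence names something else, read every energy as electronic energy at B3LYP-D3(BJ)/def2-SVP in the gas phase and every barrier as measured from the complex of the two partners. Also, by bond order is meant the Wiberg bond order in the IAO basis.

Take B9 and the atoms it deals with, C2 and H9, along with C1. How far does B9 stand from C2 at a point on the climb, and what bond order joins B9 to H9 there? The point at 24% of the stretch of the path in which the bonds change has an electronic energy at B3LYP-D3(BJ)/def2-SVP in the gas phase of 29.5 kcal/mol above the complex of the two partners, with 2.00 Å for C2-B9 (bond order 0.30), 2.12 Å for C1-H9 (0.01), 1.22 Å for B9-H9 (0.88).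

Next come C2, C1, B9 and H9 at the top of the climb. Where does the transition state lie? 43% of the stretch of the path in which the bonds change lies before the transition state. What do C2-B9, C1-H9 and B9-H9 look like there? The point at 43% of the stretch of the path in which the bonds change has an electronic energy at B3LYP-D3(BJ)/def2-SVP in the gas phase of 38.6 kcal/mol above the complex of the two partners, with 1.74 Å for C2-B9 (bond order 0.56), 1.71 Å for C1-H9 (0.16), 1.27 Å for B9-H9 (0.66).

How high is the barrier, at either of two levels? The calculation finds a 38.6 kcal/mol barrier at B3LYP-D3(BJ)/def2-SVP in the gas phase, in electronic energy, above the complex of the two partners, and beside it stands a 38.9 kcal/mol barrier at ωB97M-V/def2-TZVP//B3LYP-D3(BJ)/def2-SVP in the gas phase, in electronic energy, above the complex of the two partners. How far along is the transition state, counted by bond order? The three forming and breaking bonds have made 34% of their change in bond order at the transition state, on average: by that measure (under 40% early, over 60% late) it is early; where it lies on the way, in per cent of the stretch, is another measure. The path has a single stage.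

Now H9 on the far side of the barrier: has it left B9 for C1, and what has become of C2-B9? The point at 97% of the stretch of the path in which the bonds change has an electronic energy at B3LYP-D3(BJ)/def2-SVP in the gas phase of 9.0 kcal/mol below the complex of the two partners, with 1.53 Å for C2-B9 (bond order 0.96), 1.11 Å for C1-H9 (0.88), 1.96 Å for B9-H9 (0.05).

At 97% of that stretch the path is not yet at its end: the energy there lies 36.0 kcal/mol above the minimum at the product end of the path. For the whole step the calculation gives a -45.0 kcal/mol reaction energy at B3LYP-D3(BJ)/def2-SVP in the gas phase, in electronic energy, between the minima at the two ends of the path.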